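`Fc1ccc(-[c:11]2[n:10][n:7][cH:4][n:6][n:3]2)cc1.[CH:1]#[CH:8]`

Which bonds between C11, C4, C1 and C8 have to be made, and which have to be broken? Read them off the step as drawn: `Fc1ccc(-[c:11]2[n:10][n:7][cH:4][n:6][n:3]2)cc1.[CH:1]#[CH:8]>>Fc1ccc([C@@:11]23[N:10]=[N:7][C@@H:4]([N:6]=[N:3]2)[CH:8]=[CH:1]3)cc1`. As drawn, from left to right, this step is a Diels-Alder reaction of an azine with an alkyne. Start on the left, where you have two molecules. One is a six-membered ring of two carbons and four nitrogens, in the sequence C11, N10, N7, C4, N6, N3, and C11 carries a phenyl ring with fluorine at the para position. The other is acetylene, with C1 and C8 joined by a triple bond and one hydrogen on each carbon. And on the right? You find one bicyclic molecule, with C11 and C4 as its bridgeheads and three two-atom bridges between them: N3 and N6, N10 and N7, C1 and C8. How many new bonds do you count? Two: C11-C1 forms at one end of the acetylene, and C4-C8 forms at the other. What is gone? No drawn connection between two atoms is lost; what changes among the old bonds is their order. C11-N3, C11-N10, N6-C4 and N7-C4 each drop to a single bond. N3-N6 and N10-N7 each rise to a double bond. C1-C8 drops to a double bond. On the product side, C11 is bonded to N3, N10, C1 and the fluorophenyl group, and C4 to N6, N7, C8 and a hydrogen. By reaction energy is meant the difference between the separate, relaxed molecules of the two sides; the energies are electronic, in the gas phase; both levels are run on one set of geometries, from B3LYP-D3(BJ)/def2-SVP. This step's reaction energy reads -35.1 kcal/mol at M06-2X/def2-TZVP and -37.7 kcal/mol at ωB97M-V/def2-TZVP; that is a shift of -2.6 kcal/mol. Within the class, over 182 counted steps, the same change of level shifts the reaction energy by -3.1 kcal/mol in the median, by -4.0 kcal/mol to -2.2 kcal/mol in eight of ten; this step is among those counted and lies inside that span. For a further step of this class, take 3.1 kcal/mol off the value at M06-2X/def2-TZVP, and the result estimates that step's reaction energy at ωB97M-V/def2-TZVP, usually to within 0.9 kcal/mol, as far as that span reaches from the median; the margin tells how well the one level can stand in for the other in this class, not how accurate either is. Applied to this step, the rule turns -35.1 kcal/mol into -38.2 kcal/mol (less 3.1 kcal/mol); at ωB97M-V/def2-TZVP the calculation gives -37.7 kcal/mol, 0.5 kcal/mol away, inside the margin; if the 3.1 kcal/mol is left out, the gap comes to 2.6 kcal/mol.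

How often such an estimate holds was counted on some computed cases of the class; for further cases it may hold less often.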